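Acetyl(methyl)amino member: `CC(=O)N(C)[C@@H:3](C)[C:9](=O)[CH:2]=[N+:7]=[N-:4]>>CC(=O)N(C)[C@@H:3](C)[CH:2]=[C:9]=O.[N:7]#[N:4]`

1,3-dioxolan-2-yl member: `C[C@@H:3](C1OCCO1)[C:9](=O)[CH:2]=[N+:7]=[N-:4]>>C[C@@H:3](C1OCCO1)[CH:2]=[C:9]=O.[N:7]#[N:4]`

Taken from left to right as drawn, the one reaction is a Wolff rearrangement and so is the other.

One group separates the two: on C3 the acetyl(methyl)amino member carries an acetyl(methyl)amino group, bonded through its nitrogen, and the 1,3-dioxolan-2-yl member carries a 1,3-dioxolan-2-yl group, bonded through the ring carbon between the two oxygens. On the left-hand side of each reaction stands one molecule, a diazo ketone: C9 is the carbonyl carbon, joined to C3 and to C2, and C2 bears one hydrogen and the diazo unit of N7 and N4. On the right-hand side stand two molecules, a ketene and dinitrogen. C3-C2 forms, a new bond between atoms that are unbonded on the left-hand side. C3-C9 breaks, and C2-N7 breaks. C9-C2 rises to a double bond, which completes the ketene unit of C2, C9 and its oxygen. N7-N4, drawn double on the left-hand side, is the triple bond of dinitrogen on the right-hand side. The changed group sits directly on C3 on both sides, an atom whose bonds change. On the left-hand side C3 joins it to C9; on the right-hand side, to C2.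

A reaction energy is, for both members, the difference between the separate, relaxed molecules of the two sides, left-hand side subtracted from right-hand side; which member has the lower, that is the more negative, reaction energy is said only for differences above 1.0 kcal/mol; the structures of reactants and products were optimised once, in the gas phase, and both media use them; the reaction energies compared are electronic ones, from the single level B3LYP-D3(BJ)/def2-SVP.

Taken in the gas phase, the reaction energy is -19.9 kcal/mol in the acetyl(methyl)amino member's case and -23.1 kcal/mol in the 1,3-dioxolan-2-yl member's: the 1,3-dioxolan-2-yl member is lower in reaction energy by 3.2 kcal/mol.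

The acetyl(methyl)amino member's reaction energy in a conductor-like polarizable continuum model of acetonitrile amounts to -19.1 kcal/mol, the 1,3-dioxolan-2-yl member's to -20.6 kcal/mol; the two differ by 1.5 kcal/mol, with the 1,3-dioxolan-2-yl member the lower.

Subtracting the acetyl(methyl)amino member's reaction energy from the 1,3-dioxolan-2-yl member's gives the energy of a formal exchange: the 1,3-dioxolan-2-yl member's reaction forwards, the acetyl(methyl)amino member's backwards.

As the medium changes, the acetyl(methyl)amino member's reaction energy shifts by +0.8 kcal/mol, the 1,3-dioxolan-2-yl member's by +2.5 kcal/mol; the difference was -3.2 kcal/mol and becomes -1.5 kcal/mol: a change of 1.7 kcal/mol.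

From 108 reactions of this class 135 pairs were formed and counted: the median sizes are 2.5 kcal/mol for the shift of a reaction energy and 0.6 kcal/mol for the change of a difference; in eight pairs out of ten the change stays at 1.0 kcal/mol or less; of 63 pairs with a lower member in the gas phase, that member is still the lower in the conductor-like model of acetonitrile in 50, the other one in none, and the call is too close in 13; this pair was itself counted.

For a pair of the class that was not counted, estimate the difference in the conductor-like model of acetonitrile by the one in the gas phase; eight times out of ten the two lie within 1.0 kcal/mol; the lower member stays the lower in 50 of 63 pairs that can be ranked; one reaction energy alone shifts by 2.5 kcal/mol in the median, at least double the 0.6 kcal/mol of a difference; what is measured is the change of medium, not the error of the continuum model.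

Held against that rule, this pair's difference changes by 1.7 kcal/mol, outside the rule's 1.0 kcal/mol; the 1,3-dioxolan-2-yl member stays the lower member, in the gas phase and in the conductor-like model of acetonitrile.

How often such an estimate holds was counted on some computed cases of the class; for further cases it may hold less often.

On the same geometries the more reliable ωB97M-V/def2-TZVP gives gas-phase reaction energies of -31.9 kcal/mol for the acetyl(methyl)amino member and -35.0 kcal/mol for the 1,3-dioxolan-2-yl member.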